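The isopropoxy member: `CC(C)O[CH2:4][C:7](=O)[N:9]=[N+:1]=[N-:3]>>CC(C)O[CH2:4][N:9]=[C:7]=O.[N:1]#[N:3]`. The acetoxymethyl member: `CC(=O)OC[CH2:4][C:7](=O)[N:9]=[N+:1]=[N-:3]>>CC(=O)OC[CH2:4][N:9]=[C:7]=O.[N:1]#[N:3]`. As drawn, from left to right, either reaction is a Curtius rearrangement.

The working end of the molecule stays the same in the isopropoxy member and the acetoxymethyl member. Both start as an acyl azide: a methylene carbon, C4, is bonded to a carbonyl carbon, C7, and C7 carries the azide chain of N9, N1 and N3. The bond changes are also the same in both. C4-N9 forms, C4-C7 breaks and N9-N1 breaks, which makes one new bond and two lost ones. C7-N9 rises to a double bond, and N1-N3 becomes a triple bond.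

The one group that is changed sits on C4, which is itself a reacting atom: it gains a bond to N9 and loses its bond to C7. In the isopropoxy member, C4 carries the oxygen of an isopropoxy group. In the acetoxymethyl member, C4 carries an acetoxymethyl group, a methylene carbon bearing the oxygen of an acetate ester. Each member gives two products. One is an isocyanate, in which N9 stands between C4 and C7 and the changed group stays on C4. The other is dinitrogen, made of N1 and N3.

A barrier means, for both members, the height above the reactant at its lowest located minimum; the barriers are given in electronic energy, all of them at B3LYP-D3(BJ)/def2-SVP; each structure is the one optimised in the gas phase, with the solvent model added by a single-point calculation; gaps of 1.0 kcal/mol or less are left uncalled. In the gas phase, the isopropoxy member has a barrier of 35.6 kcal/mol and the acetoxymethyl member one of 36.1 kcal/mol, a gap of 0.5 kcal/mol: too close to call. The isopropoxy member comes to a barrier of 34.3 kcal/mol in a conductor-like polarizable continuum model of acetonitrile, the acetoxymethyl member to one of 35.4 kcal/mol: the isopropoxy member has the lower barrier, by 1.1 kcal/mol. Between the gas phase and the conductor-like model of acetonitrile the two barriers move by -1.3 kcal/mol (the isopropoxy member) and -0.7 kcal/mol (the acetoxymethyl member); taken as the acetoxymethyl member's barrier less the isopropoxy member's, the gap is +0.5 kcal/mol in the gas phase and +1.1 kcal/mol in the conductor-like model of acetonitrile, a move of 0.6 kcal/mol. Taking the counted pairs of the class together, 238 pairs of 183 reactions, by size, the median move is 1.4 kcal/mol for a barrier and 0.3 kcal/mol for a gap, and eight gaps of ten move by 0.7 kcal/mol or less; taken over the 100 pairs whose gap is called in the gas phase: the same order in the conductor-like model of acetonitrile in 85, the other order in none, too close to call in 15; this pair is among those counted. For a further pair of this class, the gap in the gas phase carries over to the conductor-like model of acetonitrile as it is, within 0.7 kcal/mol in eight cases of ten; against a gap's 0.3 kcal/mol, a barrier's own median move is 1.4 kcal/mol: twice as much or more; what is counted is what the change of medium does to a pair's gap, not the error of the continuum model. Here the gap moves by 0.6 kcal/mol, which is within the allowance of 0.7 kcal/mol; too close to call in the gas phase, the pair's order is called in the conductor-like model of acetonitrile: the isopropoxy member has the lower barrier.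

How often such an estimate holds was counted on some computed cases of the class; for further cases it may hold less often.

On the same geometries the more reliable ωB97M-V/def2-TZVP gives gas-phase barriers of 29.1 kcal/mol for the isopropoxy member and 28.1 kcal/mol for the acetoxymethyl member. In acetonitrile, by the same solvent shifts as above, they become 27.8 kcal/mol for the isopropoxy member and 27.4 kcal/mol for the acetoxymethyl member, so there the two barriers are too close to rank.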